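In `COc1ccc([N:6]=[N+:5]=[N-:1])cc1.C/[CH:8]=[CH:2]\[N+](=O)[O-]>>COc1ccc([N:6]2[N:5]=[N:1][C@H:2]([N+](=O)[O-])[C@@H:8]2C)cc1`, the bonds that have to be made are N6-C8 and N1-C2, C8-C2 and N5-N6 each drop to a single bond, and no pair of bonded atoms comes apart. The step drawn here, read from left to right, is a 1,3-dipolar cycloaddition of an azide to an alkene. In the drawn structures, N1 is the terminal nitrogen of the azide, and it ends up on C2, the carbon that carries the nitro group. At the other end of the azide, N6 carries the methoxy-substituted aryl ring, and it ends up on C8, the carbon that carries the methyl group. The product is a five-membered ring of N6, N5, N1, C2 and C8, with N5 and N1 joined by a double bond as drawn.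

The saddle point that links these structures and the minima on both sides were optimised at B3LYP-D3(BJ)/def2-SVP. Every other level in this case is a single point on those optimised structures. Three questions stay open. How high is the barrier of this step, what is its reaction energy, and how far does each of the two numbers differ from one level to another? This discussion concerns one saddle point and the levels named for it, and it ranks none of them.

Unless something else is named, barriers are counted from the separated molecules and given in electronic energy, in the gas phase, at B3LYP-D3(BJ)/def2-SVP. For the barrier, the calculation gives an 11.1 kcal/mol barrier in electronic energy above the separated molecules at B3LYP-D3(BJ)/def2-SVP in the gas phase. The step as a whole comes with a reaction energy of -25.0 kcal/mol in electronic energy between the separate, relaxed molecules of the two sides at B3LYP-D3(BJ)/def2-SVP in the gas phase.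

The next two levels keep one functional and exchange the basis set. What do they give for this step? The first of the pair yields a 9.5 kcal/mol barrier in electronic energy above the separated molecules at B3LYP-D3(BJ)/6-31G(d)//B3LYP-D3(BJ)/def2-SVP in the gas phase. The step as a whole there comes with a reaction energy of -26.2 kcal/mol in electronic energy between the separate, relaxed molecules of the two sides at B3LYP-D3(BJ)/6-31G(d)//B3LYP-D3(BJ)/def2-SVP in the gas phase. Set against B3LYP-D3(BJ)/def2-SVP, B3LYP-D3(BJ)/6-31G(d)//B3LYP-D3(BJ)/def2-SVP lowers the barrier, counted from the separated molecules, by 1.6 kcal/mol; both barriers are in electronic energy in the gas phase. The second of the pair yields a 14.8 kcal/mol barrier in electronic energy above the separated molecules at B3LYP-D3(BJ)/def2-TZVP//B3LYP-D3(BJ)/def2-SVP in the gas phase. Its counterpart for the step as a whole is a reaction energy of -18.6 kcal/mol in electronic energy between the separate, relaxed molecules of the two sides at B3LYP-D3(BJ)/def2-TZVP//B3LYP-D3(BJ)/def2-SVP in the gas phase. Set against B3LYP-D3(BJ)/def2-SVP, B3LYP-D3(BJ)/def2-TZVP//B3LYP-D3(BJ)/def2-SVP raises the barrier, counted from the separated molecules, by 3.7 kcal/mol; both barriers are in electronic energy in the gas phase.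

Two levels remain, and each brings a functional of its own. One of them keeps the basis set of the optimisation. Computed for it is a 10.8 kcal/mol barrier in electronic energy above the separated molecules at PBE0-D3(BJ)/def2-SVP//B3LYP-D3(BJ)/def2-SVP in the gas phase. The step as a whole comes with a reaction energy of -32.6 kcal/mol in electronic energy between the separate, relaxed molecules of the two sides at PBE0-D3(BJ)/def2-SVP//B3LYP-D3(BJ)/def2-SVP in the gas phase. Set against B3LYP-D3(BJ)/def2-SVP, PBE0-D3(BJ)/def2-SVP//B3LYP-D3(BJ)/def2-SVP moves the barrier, counted from the separated molecules, by 0.3 kcal/mol: the two values count as about the same; both barriers are in electronic energy in the gas phase. The other one returns to the basis set of the first single point. For this last level the calculation arrives at a 13.6 kcal/mol barrier in electronic energy above the separated molecules at M06-2X/6-31G(d)//B3LYP-D3(BJ)/def2-SVP in the gas phase. Its counterpart for the step as a whole is a reaction energy of -31.9 kcal/mol in electronic energy between the separate, relaxed molecules of the two sides at M06-2X/6-31G(d)//B3LYP-D3(BJ)/def2-SVP in the gas phase. Set against B3LYP-D3(BJ)/def2-SVP, M06-2X/6-31G(d)//B3LYP-D3(BJ)/def2-SVP raises the barrier, counted from the separated molecules, by 2.5 kcal/mol; both barriers are in electronic energy in the gas phase. Outside that comparison, ωB97M-V/def2-TZVP gives this step a barrier of 16.0 kcal/mol and a reaction energy of -28.9 kcal/mol on the same geometries.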